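`N#Cc1cc[c:8]([CH-:1][O:9][CH2:4][CH:5]=[CH2:2])cc1`

Start with what stays the same. In both reactions a carbanion carbon, C1, carries the oxygen O9, O9 carries the allyl chain through C4, and C1 also carries an aryl ring through C8. In both, C2-C1 forms and C4-O9 breaks, while C5-C4 rises to a double bond and C2-C5 drops to a single bond. The negative charge ends on O9.

One thing differs, and it sits on the ring carbon opposite C8. The anion `[CH2:2]=[CH:5][CH2:4][O:9][CH-:1][c:8]1ccc(C#N)cc1` has a cyano group there, and the anion `C=CCO[CH-]c1ccc(N(C)C)cc1` has a dimethylamino group. That places the change further off, on no atom that gains or loses a bond and next to none. Does a group at that distance reach the barrier at all? And if it does, what is different at the transition state?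

Energies need terms before they mean anything: unless something else is named, an energy here is an electronic energy at ωB97M-V/def2-TZVP on geometries from B3LYP-D3(BJ)/def2-SVP in the gas phase, and a barrier is counted from the reactant at its lowest located minimum. On the barrier, the calculation is plain: from the 4-(dimethylamino)phenyl member to the 4-cyanophenyl member the barrier in electronic energy above the reactant at its lowest located minimum at ωB97M-V/def2-TZVP//B3LYP-D3(BJ)/def2-SVP in the gas phase goes up by 5.8 kcal/mol, from 10.9 kcal/mol to 16.7 kcal/mol.

Now the transition states, and a measure has to be fixed for them. By bond order is meant the Wiberg bond order in the IAO basis, at B3LYP-D3(BJ)/def2-SVP. The ring hangs on C1. The bond to examine is therefore the one C1 gains, C2-C1. How far has it come in each member? The share of its change in bond order that C2-C1 has made at the transition state of the 4-(dimethylamino)phenyl member, 10%, and that at the transition state of the 4-cyanophenyl member, 11%, are about the same.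

The next bond to question is the one that breaks, C4-O9. The share of its change in bond order that C4-O9 has made at the transition state of the 4-(dimethylamino)phenyl member, 36%, is smaller than that at the transition state of the 4-cyanophenyl member, 45%.

Which bond is further along within each member? Each has to be checked on its own. At the transition state of the 4-(dimethylamino)phenyl member, C4-O9 is further along than C2-C1, and at the transition state of the 4-cyanophenyl member, C2-C1 is less advanced than C4-O9. Where on the path do these structures stand? The transition state is early in both members.

How evenly do the bonds change? The calculation assigns a synchronicity of 0.44 at the transition state of the 4-(dimethylamino)phenyl member and a synchronicity of 0.39 at the transition state of the 4-cyanophenyl member.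

Where does each step end? The reaction energy in electronic energy between the separate, relaxed molecules of the two sides at ωB97M-V/def2-TZVP//B3LYP-D3(BJ)/def2-SVP in the gas phase for the 4-(dimethylamino)phenyl member, -24.9 kcal/mol, is lower than that for the 4-cyanophenyl member, -14.8 kcal/mol.

One doubt remains. Does the effect on the barrier hang on the method used for the energies? The barrier in electronic energy above the reactant at its lowest located minimum at B3LYP-D3(BJ)/def2-SVP in the gas phase for the 4-cyanophenyl member, 9.1 kcal/mol, is higher than that for the 4-(dimethylamino)phenyl member, 4.9 kcal/mol.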